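Bonds to make and break, reading `CC(C)(C)[C:3](=[CH2:6])[CH-:9][N+:1]#[C:2]C>>CC(C)(C)[C:3]1=[CH:9][N:1]=[C:2](C)[CH2:6]1`: nothing breaks outright, and the one bond to make is C2-C6. C3-C6, C9-C3 and C2-N1 change order in the same step. As drawn, from left to right, this step is a 1,5-electrocyclisation of a C-vinyl nitrile ylide.

Reactant first, `[CH2:6]=[C:3]([CH-:9][N+:1]#[C:2]C)C(C)(C)C`. Its reacting part is an open chain of five heavy atoms: C6, C3, C9, N1, C2. C6 is a methylene end, doubly bonded to C3. C3 carries the tert-butyl group and a single bond to C9. C9 bears one hydrogen and the formal negative charge. N1 bears the formal positive charge and is triply bonded to C2. C2 carries a methyl group, its one substituent besides N1. The tert-butyl and methyl carbons are unlabelled and stay on C3 and C2 as drawn.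

The two ends of the chain are C6 and C2, and those are the atoms that join. C3-C6 drops to a single bond. C9-C3 rises to a double bond. C2-N1 goes from triple to double.

The product, `C[C:2]1=[N:1][CH:9]=[C:3](C(C)(C)C)[CH2:6]1`, is an isomer of the reactant: a neutral five-membered ring, closed by the new C2-C6 bond, with N1 as its one nitrogen. The formal charges of C9 and N1 are gone as drawn. C2 now bears the methyl group, a double bond to N1 and the ring methylene C6, and C3 holds the tert-butyl group on the new double bond to C9.

Barriers from the reactant at its lowest located minimum, in electronic energy, in the gas phase, on geometries optimised at B3LYP-D3(BJ)/def2-SVP. 12.6 kcal/mol at B3LYP-D3(BJ)/def2-SVP, 10.5 kcal/mol at ωB97M-V/def2-TZVP: this step's barrier moves by -2.1 kcal/mol between the two. In its class, 39 steps computed alike, the same change comes to -2.7 kcal/mol in the median and to between -3.3 kcal/mol and -2.3 kcal/mol in eight of ten: this step lies over the upper end of that span. In eight of ten or more of these steps the class's median, added to the barrier at B3LYP-D3(BJ)/def2-SVP, gave the barrier at ωB97M-V/def2-TZVP to within 0.6 kcal/mol: on a next step of the class computed alike allow for that much. On this step itself 12.6 kcal/mol with the median added gives 9.9 kcal/mol, 0.6 kcal/mol from the 10.5 kcal/mol at ωB97M-V/def2-TZVP: within that allowance; that allowance is the span's longer side: a step can lie beyond the nearer end of the span and within the allowance; taken as it is, the barrier at B3LYP-D3(BJ)/def2-SVP misses that at ωB97M-V/def2-TZVP by 2.1 kcal/mol; this step is itself among the 39 steps counted.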